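What could the forecaster see? It had the structures, the bonds that change, the level of the calculation, the medium and the question. What it could not see was any number from the calculation. You start from the same view, so look at the step: `COC(=O)[c:2]1[n:3][n:6][n:8](C[Si](C)(C)C)[n:7]1>>COC(=O)[C:2]#[N+:7][N-:8]C[Si](C)(C)C.[N:3]#[N:6]`.

Read the left side first. Five atoms make up the ring, and going round it you meet C2, N3, N6, N8 and N7. C2 carries the ester group, and N8 carries the trimethylsilylmethyl group. Now read the right side. C2-N3 and N8-N6 break, and N3 and N6 depart as dinitrogen. C2, N7 and N8 remain as a three-atom chain, with the ester group at one end and the trimethylsilylmethyl group at the other. The drawn product has a triple bond from C2 to N7, a formal positive charge on N7 and a formal negative charge on N8.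

The step drawn here, read from left to right, is a loss of dinitrogen from a 2,5-disubstituted tetrazole to a nitrile imine.

What did the forecaster make of these structures? The forecaster reasoned that both ring bonds must be largely broken before the two triple bonds can form. It reasoned its way from there to a figure for the barrier. Where would the transition state stand? The forecaster judged the reaction roughly thermoneutral or slightly uphill, and it expected the transition state near the middle of the path. Both breaking bonds should stretch well beyond their ring values. The forecaster reasoned that the ester group would polarize C2-N3, and it expected that bond to stretch beyond N8-N6. The forecaster thought the trimethylsilylmethyl group would help the negative charge on N8 only weakly, so N8-N6 should stretch less.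

Now you can turn to the calculation, and energies come first. For all of them, barriers are counted from the reactant at its lowest located minimum; unless something else is named they are given in electronic energy, in the gas phase, at ωB97M-V/def2-TZVP//B3LYP-D3(BJ)/def2-SVP. The whole step comes out with a reaction energy of 25.3 kcal/mol in electronic energy between the separate, relaxed molecules of the two sides at ωB97M-V/def2-TZVP//B3LYP-D3(BJ)/def2-SVP in the gas phase. In electronic energy at this level, the step lies further uphill than the forecast of roughly thermoneutral or slightly uphill.

How high is the climb? The computed climb is a barrier in electronic energy above the reactant at its lowest located minimum at ωB97M-V/def2-TZVP//B3LYP-D3(BJ)/def2-SVP in the gas phase that comes to 50.0 kcal/mol. The blind forecast of 42.0 kcal/mol for the barrier in electronic energy above the reactant at its lowest located minimum at ωB97M-V/def2-TZVP//B3LYP-D3(BJ)/def2-SVP in the gas phase lies 8.0 kcal/mol under the calculated value.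

Next, look at the geometry, taking the carbon-nitrogen bond of the ring to begin with. The optimised path has a C2-N3 distance of 1.36 Å at the reactant end of the path and a C2-N3 distance of 1.80 Å at the transition state. The forecast of 2.05 Å for C2-N3 is 0.25 Å longer than the calculated value.

What about the nitrogen-nitrogen bond that breaks? The ring has an N8-N6 distance of 1.33 Å at the reactant end of the path, and the saddle region has an N8-N6 distance of 2.33 Å at the transition state. The forecast of 1.90 Å for N8-N6 is 0.43 Å shorter than the calculated value.

Lengths are one measure, and electrons give you another. A word on the terms: charges are IAO charges and bond orders are Wiberg bond orders in the IAO basis, at B3LYP-D3(BJ)/def2-SVP. Take the atoms of the leaving pair. The calculation assigns -0.18 e on N3 at the reactant end of the path and 0.00 e on N3 at the transition state. Its other atom carries -0.10 e on N6 at the reactant end of the path and -0.02 e on N6 at the transition state. At the ring carbon you find 0.11 e on C2 at the reactant end of the path and 0.00 e on C2 at the transition state.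

What do the bonds themselves look like at the top of the climb? The two that break show C2-N3 with a bond order of 0.50 and N8-N6 with a bond order of 0.23. Among the bonds that stay, the computed structure has C2-N7 with a bond order of 1.74, N7-N8 with a bond order of 1.57 and N6-N3 with a bond order of 2.61.

How far has each breaking bond come? C2-N3 has covered 63% of the way to its product bond order, and N8-N6 has covered 82% of the way to its product bond order. On average the two breaking bonds stand at 73% of their change in bond order. As for the sequence, along the path N8-N6 changes before C2-N3. The path runs in two stages through a single transition state, with no minimum between them.

On the place of the saddle point along the path, the blind forecast that the transition state would be central does not hold: this is a late transition state.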